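Start with what sits on the reacting atoms in `C[C:9](=[CH2:4])[CH3:1].C/[N:6]=[CH:3]/N>>C[NH:6][CH:3](N)[CH2:4][C:9](C)=[CH2:1]`. The alkene carbon C9 bears no hydrogen. It carries a methyl group that takes no part in the change, the terminal methylene C4 through the double bond, and a second methyl carbon, C1, which holds H1 among its three hydrogens. In the second molecule, C3 carries one hydrogen and an amino group and is double-bonded to N6, and N6 carries a methyl group. One molecule of each partner gives one product in a single step. Its class: steps of two public data sets, computed anew, in which bonds between the same elements form, break and change their order in the same pattern.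

So what has to happen between these atoms? The terminal carbon of the alkene attaches to the carbon of the second molecule: C3-C4 forms. The methyl carbon C1 gives up one of its hydrogens to the nitrogen: C1-H1 breaks and N6-H1 forms. The other three changes are changes of bond order, and the drawn structures show each of them. C9-C4 drops to a single bond, C3-N6 drops to a single bond, and C1-C9 rises to a double bond. At the saddle point the reacting atoms C3, C4, C9, C1, H1 and N6 form a ring of six atoms. In the product `[CH2:1]=[C:9](C)[CH2:4][CH:3](N)[NH:6]C`, C3 now bears two nitrogens, its hydrogen and the new carbon neighbour C4, N6 bears its methyl group, C3 and the former H1, and C4 is a methylene between C3 and C9, while C9 bears its methyl group and the terminal methylene C1.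

Gas phase, electronic energies, barriers from the separated molecules; the geometries come from B3LYP-D3(BJ)/def2-SVP. This step's barrier is 34.8 kcal/mol at M06-2X/def2-TZVP and 36.5 kcal/mol at ωB97M-V/def2-TZVP: it moves by +1.7 kcal/mol. The 52 steps of its class computed alike show +1.4 kcal/mol in the median for that change, eight of ten between +0.3 kcal/mol and +2.1 kcal/mol: this step lies inside that span. Add the class's median to a barrier at M06-2X/def2-TZVP: in eight of ten or more of these steps the sum lay within 1.1 kcal/mol of the barrier at ωB97M-V/def2-TZVP; on a next step of the class allow for as much. For this step the sum is 36.2 kcal/mol and the barrier at ωB97M-V/def2-TZVP 36.5 kcal/mol: 0.3 kcal/mol apart, within the allowance; taken as it is, the barrier at M06-2X/def2-TZVP misses that at ωB97M-V/def2-TZVP by 1.7 kcal/mol; this step is itself among the 52 steps counted.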